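Which bonds have to be made and broken in `CC[C:6]#[N+:7][O-:1].O=C1C=C(Br)C(=O)[CH:8]=[CH:3]1>>CC[C:6]1=[N:7][O:1][C@H:3]2C(=O)C=C(Br)C(=O)[C@@H:8]12`?

As drawn, from left to right, this step is a 1,3-dipolar cycloaddition of a nitrile oxide to an alkene.

Two bonds are made: C6-C8 and O1-C3. No bond breaks as drawn. C6-N7 drops from a triple to a double bond, and C8-C3 drops from a double to a single bond.

What are the two molecules? The first, `CC[C:6]#[N+:7][O-:1]`, is the nitrile oxide: a chain of C6, N7 and O1, with an ethyl group on C6, a formal positive charge on N7 and a formal negative charge on O1. The second, `O=C1C=CC(=O)C(Br)=C1`, is the alkene: a six-membered carbon ring with two carbonyl groups opposite each other, two ring double bonds and one bromine atom.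

Which of the ring double bonds reacts? It is C8-C3, and each of its two carbons carries one hydrogen. The other ring double bond holds the bromine on one of its carbons and stays as it is drawn.

What stands beside the reacting carbons? C3 and C8 are each bonded to a carbonyl carbon. The carbonyl carbon beside C8 is also bonded to the bromine-bearing carbon, and the one beside C3 is also bonded to the ring carbon that bears hydrogen.

What is new in `CC[C:6]1=[N:7][O:1][C@H:3]2C(=O)C=C(Br)C(=O)[C@@H:8]12`? A ring of C6, N7, O1, C3 and C8 now shares C3 and C8 with the carbon ring. C6 bears the ethyl group and a double bond to N7, and N7 and O1 carry no formal charge. C3 bears O1 and one hydrogen, C8 bears C6 and one hydrogen, and both are drawn as stereocentres.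

Gas phase, electronic energies, barriers from the complex of the two partners; the geometries come from B3LYP-D3(BJ)/def2-SVP. Counted from the separated molecules this step's barrier at B3LYP-D3(BJ)/def2-SVP is 1.3 kcal/mol: the two first bind to a complex 12.3 kcal/mol below them, and it is from that complex that the climb to the saddle point starts; so the barriers here count from it. Keep basis-set superposition in mind: with a double-zeta basis, partners that sit close use each other's basis functions, so the complex and the saddle point both come out a few kcal/mol too low relative to the separated molecules.

The barrier of this step: 13.6 kcal/mol at B3LYP-D3(BJ)/def2-SVP; 14.5 kcal/mol at B3LYP-D3(BJ)/def2-TZVP; the move, +0.9 kcal/mol. The 1,474 steps of its class computed alike show +0.7 kcal/mol in the median for that change, eight of ten between +0.1 kcal/mol and +1.2 kcal/mol: this step lies inside that span. What to allow for on a next step of this class computed alike: 0.6 kcal/mol around the barrier at B3LYP-D3(BJ)/def2-SVP with the class's median added, as in eight of ten or more of these steps. For this step the sum is 14.3 kcal/mol and the barrier at B3LYP-D3(BJ)/def2-TZVP 14.5 kcal/mol: 0.2 kcal/mol apart, within the allowance; taken as it is, the barrier at B3LYP-D3(BJ)/def2-SVP misses that at B3LYP-D3(BJ)/def2-TZVP by 0.9 kcal/mol; this step is itself among the 1,474 steps counted.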